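`CCOC(=O)[CH2:1][c:9]1[n:3][o:7][c:8](=O)[o:4]1>>CCOC(=O)[CH2:1][N:3]=[C:9]=[O:4].O=[C:8]=[O:7]`

`O=[c:8]1[o:7][n:3][c:9]([CH2:1]c2cccc(C(F)(F)F)c2)[o:4]1>>O=[C:8]=[O:7].FC(F)(F)c1cccc([CH2:1][N:3]=[C:9]=[O:4])c1`

Taken from left to right as drawn, each of the two reactions is a loss of carbon dioxide from a dioxazolone to an isocyanate (the Lossen type).

One change separates the two structures: the group on C1 is an ethoxycarbonyl group in the ethoxycarbonyl member and a 3-(trifluoromethyl)phenyl group in the 3-(trifluoromethyl)phenyl member. Left-hand side, both reactions: one molecule, a five-membered ring with an exocyclic carbonyl oxygen and a methylene substituent. Ring as drawn: C9, N3, O7, C8, O4, then back to C9; the methylene carbon C1 is on C9, the exocyclic oxygen on C8. Right-hand side, both reactions: two molecules. One is the isocyanate, with C1 on N3 and the chain N3, C9, O4. The other is carbon dioxide, made of C8, O7 and the exocyclic oxygen. New on the right-hand side: the C1-N3 bond. Gone from the left-hand side: C1-C9, N3-O7 and C8-O4. C9-O4 rises to a double bond, and so does O7-C8.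

Position of the changed group: it sits on C1 on both sides, directly on an atom whose bonds change. C1 links it to C9 on the left-hand side and to N3 on the right-hand side. On the right-hand side it belongs to the isocyanate; carbon dioxide carries none of it. In the ethoxycarbonyl member the ester's carbonyl carbon is the atom bonded to C1, with the ethoxy part one atom further off. In the 3-(trifluoromethyl)phenyl member a benzene ring carbon is bonded to C1, and the trifluoromethyl group stands meta to that carbon, further off again.

Neither kind of energy has structures of its own: structures and harmonic frequencies are those of B3LYP-D3(BJ)/def2-SVP; only the kind of energy changes; level and medium stay B3LYP-D3(BJ)/def2-SVP and the gas phase; lower means further towards the negative; at 1.0 kcal/mol or less apart, two reaction energies are too close to call; right-hand side less left-hand side, taken between the separate, relaxed molecules of the two sides: that is either member's reaction energy; each free energy is that of ideal gases at 1 atm and 298.15 K; one molecule ends as two in both reactions: translation and rotation are gained at the cost of vibration, a gain of entropy that the free energy counts and the electronic energy does not.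

For the reaction energy in electronic energy the calculation returns -40.8 kcal/mol for the ethoxycarbonyl member and -38.7 kcal/mol for the 3-(trifluoromethyl)phenyl member; the difference comes to 2.1 kcal/mol, and the lower value belongs to the ethoxycarbonyl member.

The ethoxycarbonyl member has a reaction energy of -54.3 kcal/mol in free energy, the 3-(trifluoromethyl)phenyl member one of -52.6 kcal/mol; the difference comes to 1.7 kcal/mol, and the lower value belongs to the ethoxycarbonyl member.

The 3-(trifluoromethyl)phenyl member's reaction energy less the ethoxycarbonyl member's equals the energy of an exchange on paper, in which the 3-(trifluoromethyl)phenyl member's reaction runs forwards and the ethoxycarbonyl member's backwards.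

Between electronic energy and free energy the shifts in reaction energy are -13.5 kcal/mol for the ethoxycarbonyl member, -13.9 kcal/mol for the 3-(trifluoromethyl)phenyl member: the difference goes from +2.1 kcal/mol to +1.7 kcal/mol, a change of 0.4 kcal/mol.

The count for this class covers 269 pairs built from 190 reactions: this change of the kind of energy shifts a reaction energy by 14.1 kcal/mol and the difference within a pair by 0.3 kcal/mol, median sizes; in eight pairs out of ten the difference changes by at most 0.6 kcal/mol; a lower member is named in electronic energy in 104 pairs; in free energy that member stays lower in 93, gives way in none, and the call is too close in 11; this pair is one of the pairs counted for the class.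

For one more pair from the class, estimate the difference in free energy by the one in electronic energy; eight times out of ten the two lie within 0.6 kcal/mol; in 93 of the 104 ranked pairs the lower member stays the same; single reaction energies are shifted at least twice as much, 14.1 kcal/mol against 0.3 kcal/mol in the median; whether the harmonic treatment is right in itself, these counts do not say.

In this pair the difference changes by 0.4 kcal/mol, within the rule's 0.6 kcal/mol; and the ethoxycarbonyl member keeps the lower reaction energy from electronic energy to free energy.

How often such an estimate holds was counted on some computed cases of the class; for further cases it may hold less often.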